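A: Here is the drawn step. `[Pd+:3]<-1([CH2:5][CH2:4]c2n(Cc3ccc(cc3)OC)c3cc(Cl)c(Cl)cc3n2)<-[n:6]2ccccc2C2OCC([N:1]=21)(C)C>>[PdH+:3]<-1<-2(<-[CH:4](c3n(c4c(n3)cc(c(c4)Cl)Cl)Cc3ccc(OC)cc3)=[CH2:5]2)<-[n:6]2c(cccc2)C2=[N:1]1C(CO2)(C)C`

B: From the far end, a methoxy group sits on a benzene ring, and the benzylic carbon on that ring is bonded to a ring nitrogen of a dichlorobenzimidazole. The ring carbon between its nitrogens carries C4, C4 is bonded to H4 and C5, and C5 is bonded to Pd3.

A: Where do the numbers come from?

B: The neural network potential OrbMol v2 yielded the energies and geometries.

A: How do I read the marks at the metal?

B: An arrow in the drawing shows a ligand atom that lends electrons to the metal, and arrows from neighbouring carbons stand together for one side-on hold. The ligands on Pd3 at the start include a pyridine-oxazoline. N6 sits in the pyridine ring, and N1 sits in the oxazoline ring, next to a carbon bearing a gem-dimethyl group.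

A: What happens in this step?

B: The step is a beta-hydride elimination at cationic palladium. By the drawing, Pd3-H4 forms, and C4-H4 breaks; C4 joins Pd3 as part of the bound alkene.

A: What else holds at the start?

B: At the start H4 and C4 are held by Pd3 in an agostic contact, which the drawing leaves out. The system is a singly charged cation, treated without a counterion. On Pd3, C5 lies opposite N6 at the start and the former H4 opposite N1 at the end; rearranged forms were left out.

A: The forecaster saw the drawing, the kind of step and a note on the starting form, and no number. It reasoned that the agostic start had already done much of the work, leaving H4 to pass from carbon to metal while C4 slid toward a side-on hold on an electrophilic cationic palladium. It placed the incoming hydrogen opposite N1, a weak donor that suited a strong hydride, and judged that the gem-dimethyl group near N1 would cost little, as H4 is small. It took the electron-poor dichlorobenzimidazole on C4 to help modestly, by pulling density from the carbon and by conjugating with the developing alkene. It set the methoxybenzyl group aside as remote. It therefore expected a small barrier and a late saddle point, with Pd3-H4 near a true hydride length and C4-H4 stretched well past its agostic length.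

B: Now the calculation. OrbMol v2 aims to copy ωB97M-V/def2-TZVPD; a small network taught at that level on like steps corrected its electronic energies. Zero-point energy is left out of the electronic energies, and a hydrogen moves in this step. Barriers start from the starting minimum, as gas-phase electronic energy. The step passes through a saddle point 4.6 kcal/mol above the start. The barrier rests on a single starting conformer. The forecast of 4.0 kcal/mol for the barrier proved 0.6 kcal/mol too low. The end lies at 0.2 kcal/mol against the start, which counts as level.

A: What does the frame around the metal do?

B: Pd3-C4 moves from 2.26 Å before the step to 2.20 Å at the saddle. Pd3-C5 is 2.07 Å at the saddle point, against 1.98 Å before the step and 2.20 Å after the step. C5-C4 is 1.49 Å before the step, 1.41 Å at the saddle point and 1.37 Å after the step. Pd3-N1 is 2.06 Å before the step, 2.14 Å in the transition state and 2.21 Å after the step. Before the step Pd3-N6 is 2.19 Å, at the saddle point 2.15 Å, after the step 2.10 Å.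

A: And the moving hydrogen?

B: At the transition state Pd3-H4 is 1.54 Å, after the step 1.51 Å. The guess of 1.58 Å for Pd3-H4 at the transition state was 0.04 Å too long. C4-H4 is 1.20 Å before the step and 1.69 Å at the saddle. On C4-H4 at the saddle point the forecaster said 1.50 Å, which is 0.19 Å too short.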